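`CC(=O)[N-:5][N+:2](C)=[CH2:1].c1cc([C:4]#[CH:7])co1`

What has to change in this step, how far is its barrier corrected, and what margin do I keep on a further step of the same class?

C1-C4 and N5-C7 are the two bonds to be made in this reaction: `CC(=O)[N-:5][N+:2](C)=[CH2:1].c1cc([C:4]#[CH:7])co1>>CC(=O)[N:5]1[N:2](C)[CH2:1][C:4](c2ccoc2)=[CH:7]1`. As drawn, from left to right, this step is a 1,3-dipolar cycloaddition of an azomethine imine to an alkyne.

Let us take the molecules one at a time. In `[CH2:1]=[N+:2](C)[N-:5]C(C)=O`, C1 is a methylene end, double-bonded to N2. N2 carries the formal positive charge and a methyl group, and it is singly bonded to N5. N5 carries the formal negative charge and an acetyl group. The partner `[CH:7]#[C:4]c1ccoc1` has a triple bond between C4 and C7: C7 bears a hydrogen, and C4 bears a furan ring, attached through a ring carbon that is not bonded to the oxygen. The methylene end binds the alkyne carbon that bears the furan ring, and N5 binds the one that bears the hydrogen. No bond is drawn as breaking outright: C1-N2 drops to a single bond, and the triple bond C4-C7 becomes a double bond. The product `CC(=O)[N:5]1[CH:7]=[C:4](c2ccoc2)[CH2:1][N:2]1C` holds a new ring of five atoms, N5, N2, C1, C4 and C7, and both nitrogens are free of formal charge.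

In this class two molecules meet at the saddle point; level, geometries and harmonic frequencies: B3LYP-D3(BJ)/def2-SVP; ideal gases, 298.15 K, 1 atm each; barriers count from the separated molecules. To the electronic barrier are added the changes in zero-point energy and thermal enthalpy and the entropy term, which is minus the temperature times the change in entropy. The correction of +13.6 kcal/mol carries this step's electronic barrier, 7.9 kcal/mol, to the barrier in free energy, 21.5 kcal/mol. The entropy term alone comes to +13.0 kcal/mol: at the saddle point two molecules move as one unit, and free motion has turned into vibration. Counted over 392 of the class's steps, the correction has a median of +13.9 kcal/mol; the middle four fifths reach from +12.7 kcal/mol to +15.4 kcal/mol; the step told here lies inside that range. The class's lesson for a further step: electronic barrier plus 13.9 kcal/mol for the barrier in free energy; a margin of 1.5 kcal/mol covered at least four in five counted steps. The rule's answer for this step is 21.8 kcal/mol, the calculated barrier 21.5 kcal/mol; they part by 0.3 kcal/mol: inside the margin.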